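At the reactant end of the path, before any bond has started to change, the molecule is a cyclic imine with a single substituent, and the reaction as drawn is `COC[C@@H:8]1[CH2:1][CH:4]=[N:6]1>>COC/[CH:8]=[N:6]/[CH:4]=[CH2:1]`. As drawn, from left to right, this step is a four-electron ring opening of a 1-azetine. The reactant `COC[C@@H:8]1[CH2:1][CH:4]=[N:6]1` has a four-membered ring of three carbons and one nitrogen, and the atoms run round this ring in the order C8, C1, C4, N6. C1 is a methylene carbon, bonded to C8 and C4. C4 carries one hydrogen and is joined to N6 by the one double bond of the ring. N6 carries neither a hydrogen nor a substituent: its bonds are the double bond to C4 and the single bond to C8. C8 is a saturated carbon and the one stereocentre of the molecule. It carries one hydrogen and the methoxymethyl group, the sole substituent on the ring. That group is a methylene linked through an ether oxygen to a methyl group, and the oxygen stands two bonds away from C8.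

The product `COC/[CH:8]=[N:6]/[CH:4]=[CH2:1]` is an open-chain azadiene, whose backbone runs C1, C4, N6, C8. In this chain C1 is a terminal methylene, C4 keeps its one hydrogen, and C8 carries its hydrogen and the methoxymethyl group. C8 is no longer a stereocentre.

Comparing the two structures atom by atom accounts for every change. All four bonds of the ring take part, and no new bond appears between atoms that were unconnected. C1-C8 breaks. C1-C4 rises to a double bond. N6-C8 rises to a double bond. C4-N6 drops to a single bond. The count of rings goes from one to none, and the count of double bonds goes from one to two. Neither structure carries a formal charge. Each hydrogen stays on its carbon, and the bonds inside the methoxymethyl group stay as drawn. That group remains attached to C8, next to the nitrogen, on both sides of the arrow. A bond's progress is the share made of its change in Wiberg bond order from end to end of the path; the energies, electronic, in the gas phase, at B3LYP-D3(BJ)/def2-SVP, count from the minimum at the reactant end of the path. The step has a barrier of 31.7 kcal/mol and a reaction energy of -8.2 kcal/mol. The saddle point has C1-C8 at 2.09 Å (bond order 0.60). At the saddle point the breaking bond has come 42% of its way; its class, 284 steps computed alike, has a median of 46%, with eight of ten from 44% to 50%: this step lies under the lower end of that span. These steps split at their median reaction energy, -6.2 kcal/mol: the more downhill half has its saddle points at a median of 45%, the other half at 47%: in this class the bonds have come less far at the saddle points of the more downhill steps; this step is of the more downhill half. Beside two other classes computed alike, from the most downhill on, each with its median reaction energy and the median of how far the bonds have come at its saddle points: an allylboration of an aldehyde, 67 steps: -36.4 kcal/mol, 38%; a 1,3-dipolar cycloaddition of a sulfine (a thiocarbonyl oxide) to an alkene, 299 steps: -30.6 kcal/mol, 37%; this step's class, 284 steps: -6.2 kcal/mol, 46%. At the more reliable ωB97M-V/def2-TZVP the median reaction energy for the 1,3-dipolar cycloaddition of a sulfine to an alkene would be about -27 kcal/mol in place of -30.6 kcal/mol.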